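On seeing `C[C:1]#[CH:8].C[O:5][CH2:3]C>>C/[C:1](=[CH:8]/[O:5]C)[CH2:3]C`, the forecaster thought that the whole change would pass through one cyclic transition state of four atoms. It reasoned that C3 would leave O5 for C1 and that O5 would bond to C8.

What do the structures themselves show? On the left, C3 is the methylene carbon of the ethyl group on the ether oxygen O5. C1 and C8 are joined by a triple bond, with a methyl group on C1 and a hydrogen on C8. On the right, C3-C1 and O5-C8 are new bonds, C3-O5 is lost, and C1 and C8 carry a double bond. Partner A is `C[CH2:3][O:5]C`, which bears C3 and O5, and partner B is `[CH:8]#[C:1]C`, which bears C1 and C8.

How hard should this step be? The forecaster judged that a saturated carbon like C3 would be a poor migrating group in a thermal four-center process. It reasoned that C3 would have to be partly detached from O5 before it could bond to C1. The forecaster argued that the four-membered arrangement would force the old and new bonds into roughly one plane with the alkyne pi system, and that this would be electronically unfavorable. It concluded that the alkyl group on C1 and the methyl group on O5 could not rescue such a geometry. The forecaster guessed one figure for the barrier on these grounds of structure alone.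

Where should the transition state stand along the path? The forecaster reasoned that the overall change should be moderately exothermic. It expected the transition state near the middle of the path. It reasoned that the weak migrating alkyl would need C3-O5 stretched before C3-C1 could develop. For these two bonds it guessed one distance each.

How high is the climb in the calculation? Energies are given in electronic energy at M06-2X/def2-TZVP//B3LYP-D3(BJ)/def2-SVP in the gas phase, unless something else is named, and a barrier is counted from the complex of the two partners. The path has a single stage, and its transition state has a single imaginary frequency of 476i cm-1. One reckoning gives a barrier of 68.7 kcal/mol in electronic energy above the separated molecules at B3LYP-D3(BJ)/def2-SVP in the gas phase. The other gives a barrier of 82.8 kcal/mol in electronic energy above the complex of the two partners at M06-2X/def2-TZVP//B3LYP-D3(BJ)/def2-SVP in the gas phase. The blind forecast of 70.0 kcal/mol for the barrier in electronic energy above the complex of the two partners at M06-2X/def2-TZVP//B3LYP-D3(BJ)/def2-SVP in the gas phase was 12.8 kcal/mol too low. Next comes a reaction energy in electronic energy between the minima at the two ends of the path at M06-2X/def2-TZVP//B3LYP-D3(BJ)/def2-SVP in the gas phase that comes to -34.2 kcal/mol.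

What does each partner pay for its shape at the top of the climb? The electronic distortion energy of partner A at B3LYP-D3(BJ)/def2-SVP in the gas phase, 48.0 kcal/mol, is smaller than that of partner B, 50.4 kcal/mol. Once distorted, the two partners meet with an electronic interaction energy of -29.6 kcal/mol between the two distorted partners at the transition state at B3LYP-D3(BJ)/def2-SVP in the gas phase.

Where do the atoms stand at the transition state? The optimised structure has C3-C1 at 2.58 Å at the transition state. The forecast of 2.15 Å for C3-C1 was 0.43 Å too short. The bond that breaks starts from C3-O5 at 1.41 Å at the reactant end of the path and stretches to C3-O5 at 1.95 Å at the transition state. The forecast of 2.05 Å for C3-O5 was 0.10 Å too long, which counts as a hit. The new bond from the oxygen has O5-C8 at 1.45 Å, and the path ends with O5-C8 at 1.36 Å at the product end of the path.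

Which way does charge move between the partners? Charges are IAO charges and bond orders are Wiberg bond orders in the IAO basis, at B3LYP-D3(BJ)/def2-SVP. The frontier orbitals to compare include the HOMO of partner A at -6.9 eV at B3LYP-D3(BJ)/def2-SVP and the LUMO of partner B at 1.3 eV at B3LYP-D3(BJ)/def2-SVP. The gap from the HOMO of partner A to the LUMO of partner B at B3LYP-D3(BJ)/def2-SVP, 8.2 eV, is smaller than the gap from the HOMO of partner B to the LUMO of partner A at B3LYP-D3(BJ)/def2-SVP, 8.9 eV. At the saddle point of the path, partner A has given up 0.26 e of charge at the transition state, and partner B has taken up 0.26 e of charge at the transition state. The path opens with a charge of -0.38 e on O5 at the reactant end of the path and passes to a charge of -0.26 e on O5 at the transition state. Likewise it opens with a charge of -0.03 e on C1 at the reactant end of the path and passes to a charge of -0.28 e on C1 at the transition state.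

How far has each bond come, then? The computed structure carries a C3-C1 bond order of 0.36, an O5-C8 bond order of 0.84 and a C3-O5 bond order of 0.40. Between the alkyne carbons stands a C1-C8 bond order of 2.00. C3-C1 stands at 36% of its change in bond order, while O5-C8 stands at 81% of its change in bond order. C3-O5 stands at 59% of its change in bond order. Along the path C3-C1 lags behind O5-C8. The three forming and breaking bonds have made 58% of their change in bond order on average at the transition state. The blind forecast that the transition state would be central holds: the transition state is central.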